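Student: How high is the barrier of this step, and how far does the number differ from level to level?

Tutor: Let us begin with the drawing and the groups around the reacting atoms: `CC(C)C(=O)[N:7]=[S@:6](C)[CH2:1][C:2](C)=[CH2:5]>>CC(C)C(=O)[N:7]([CH2:5][C:2](C)=[CH2:1])[S:6]C`. On the left, S6 carries a methyl group and the methylene carbon C1, and it is double-bonded to N7. N7 in turn bears the isobutyryl group, an acyl group joined to it through the carbonyl carbon. Next to C1 stands C2, which holds a methyl group and a double bond to the methylene end C5. On the right, N7 bears the isobutyryl group, S6 and C5, and S6 keeps its methyl group. Reading across the arrow, C5-N7 is a new bond and C1-S6 breaks. In the carbon chain, C2-C1 rises to a double bond and C5-C2 drops to a single bond; outside it, S6-N7 also drops to a single bond.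

The step drawn here, read from left to right, is a [2,3] rearrangement of an allyl sulfilimine to an N-allyl sulfenamide.

The minima on both sides and the saddle point between them were optimised at B3LYP-D3(BJ)/def2-SVP. The levels M06-2X/def2-TZVP and ωB97M-V/def2-TZVP enter as single points on those structures. Three questions are open from here. What does each single-point level do to the barrier? How high is the barrier at each level? And what reaction energy does each level give?

Take the shifts one level at a time. Unless something else is named, an energy here is an electronic energy at B3LYP-D3(BJ)/def2-SVP in the gas phase and a barrier is counted from the reactant at its lowest located minimum. Going from B3LYP-D3(BJ)/def2-SVP to M06-2X/def2-TZVP//B3LYP-D3(BJ)/def2-SVP, in electronic energy in the gas phase, raises the barrier, counted from the reactant at its lowest located minimum, by 10.3 kcal/mol. For the second single-point level, going from B3LYP-D3(BJ)/def2-SVP to ωB97M-V/def2-TZVP//B3LYP-D3(BJ)/def2-SVP, in electronic energy in the gas phase, raises the barrier, counted from the reactant at its lowest located minimum, by 11.7 kcal/mol.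

Now the barriers themselves, beginning at the level of the optimisation. For the path from the sulfur-bound chain to the nitrogen-bound chain, the calculation finds a 12.7 kcal/mol barrier in electronic energy above the reactant at its lowest located minimum at B3LYP-D3(BJ)/def2-SVP in the gas phase. The first single point brings a 23.0 kcal/mol barrier in electronic energy above the reactant at its lowest located minimum at M06-2X/def2-TZVP//B3LYP-D3(BJ)/def2-SVP in the gas phase. The second brings a 24.4 kcal/mol barrier in electronic energy above the reactant at its lowest located minimum at ωB97M-V/def2-TZVP//B3LYP-D3(BJ)/def2-SVP in the gas phase.

Last, the two ends of the path, in the same order of levels. Between the two minima the computed result is a reaction energy that comes to -29.1 kcal/mol in electronic energy between the reactant and the product, each at its lowest located minimum at B3LYP-D3(BJ)/def2-SVP in the gas phase. Next comes a reaction energy that comes to -22.2 kcal/mol in electronic energy between the reactant and the product, each at its lowest located minimum at M06-2X/def2-TZVP//B3LYP-D3(BJ)/def2-SVP in the gas phase. The final entry is a reaction energy that comes to -20.9 kcal/mol in electronic energy between the reactant and the product, each at its lowest located minimum at ωB97M-V/def2-TZVP//B3LYP-D3(BJ)/def2-SVP in the gas phase.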